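`F/[CH:2]=[CH:4]/[CH:8]=[CH2:9].C[N:1]=[O:5]>>C[N:1]1[CH2:9][CH:8]=[CH:4][C@@H:2](F)[O:5]1`

`[CH2:9]=[CH:8][CH:4]=[CH2:2].C[N:1]=[O:5]>>C[N:1]1[CH2:9][CH:8]=[CH:4][CH2:2][O:5]1`

The two reactions drawn here belong to one class: read from left to right, each is a hetero-Diels-Alder reaction of a diene with a heterodienophile.

The single change between the two structures lies on C2: the fluoro member bears a fluorine atom there, and the hydrogen member bears a hydrogen atom. The diene of the hydrogen member is butadiene, and that of the fluoro member is butadiene with the fluorine at one chain end. Both chains run C2, C4, C8, C9, with double bonds C2-C4 and C8-C9. The heterodienophile of both members is nitrosomethane, with a methyl group on N1 and a double bond N1-O5. In both members two bonds form, C9-N1 and C2-O5, and no bond breaks; the group that differs therefore sits on an atom of a forming bond. C8-C4 rises to a double bond, while C9-C8, C4-C2 and N1-O5 each drop to a single bond. Each product is a six-membered ring of N1, C9, C8, C4, C2 and O5; in the product of the fluoro member, C2 is a stereocentre bearing the fluorine.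

One set of geometries, from the gas phase, serves both media; the zero of both barriers is the separated molecules; the kind of energy and the level stay the same throughout: electronic energy, at B3LYP-D3(BJ)/def2-SVP; at 1.0 kcal/mol or less a gap counts as too close to call. The barriers in the gas phase are 3.4 kcal/mol for the fluoro member and 4.5 kcal/mol for the hydrogen member, a gap of 1.1 kcal/mol with the fluoro member as the lower. In a conductor-like polarizable continuum model of acetonitrile one finds a barrier of 4.8 kcal/mol for the fluoro member and of 5.7 kcal/mol for the hydrogen member, a gap of 0.9 kcal/mol: too close to call. Set against the gas phase, the conductor-like model of acetonitrile moves the fluoro member's barrier by +1.4 kcal/mol and the hydrogen member's by +1.2 kcal/mol; the hydrogen member's barrier less the fluoro member's makes a gap of +1.1 kcal/mol before the change and of +0.9 kcal/mol after, a move of 0.2 kcal/mol. Among 501 counted pairs that 513 reactions of the class form, a single barrier moves by a median of 0.9 kcal/mol, the gap of a pair by a median of 0.6 kcal/mol, signs left aside; eight of ten gaps stay within 1.3 kcal/mol; counted over the 350 pairs whose gap is called in the gas phase: the same order in the conductor-like model of acetonitrile in 322, the other order in none, too close to call in 28; the count takes in this pair too. For a further pair of this class, the gap in the conductor-like model of acetonitrile is usually found within 1.3 kcal/mol of the gap in the gas phase; the barriers themselves move somewhat further: 0.9 kcal/mol in the median against 0.6 kcal/mol, less than twice as far; none of these numbers says how accurate the continuum model is. This pair's gap moves by 0.2 kcal/mol, within the allowance of 1.3 kcal/mol; the order of the two is called in the gas phase and too close to call in the conductor-like model of acetonitrile.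

How often such an estimate holds was counted on some computed cases of the class; for further cases it may hold less often.

Outside that comparison, on the same geometries, the more reliable ωB97M-V/def2-TZVP gives gas-phase barriers of 12.9 kcal/mol for the fluoro member and 13.8 kcal/mol for the hydrogen member.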